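In `C/[CH:6]=[CH:4]/[CH-:3][N+:9]#[C:7]c1cccc(Cl)c1>>C[C@@H:6]1[CH:4]=[CH:3][N:9]=[C:7]1c1cccc(Cl)c1`, the bond to be made is C7-C6, and no bond is drawn as breaking. As drawn, from left to right, this step is a 1,5-electrocyclisation of a C-vinyl nitrile ylide.

What is the reactant? It is an open chain with a pair of formal charges: C3 bears the negative charge and one hydrogen, and N9 bears the positive charge. N9 is joined to C3 on one side and by a triple bond to C7 on the other. C3 is also linked to C4, a carbon with one hydrogen, and C4 is double-bonded to C6.

What sits at the two atoms of the new bond? C6 bears a methyl group and one hydrogen. C7 bears no hydrogen; its substituent is a phenyl ring with a chlorine at a meta position.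

What is the product? It is a neutral five-membered ring of four carbons and one nitrogen, closed by C7-C6. No atom bears a formal charge. C6 has four single bonds, to the methyl group, its hydrogen, C4 and C7, and it is drawn as a stereocentre with a defined configuration.

Where do the multiple bonds stand in the ring? C4-C6 drops to a single bond. C3-C4 rises to a double bond. The nitrogen-carbon triple bond of the reactant stands as a double bond in the ring.

Each reaction energy is taken between the reactant and the product, each at its lowest located minimum; electronic energies in the gas phase are used throughout; one set of geometries, optimised at B3LYP-D3(BJ)/def2-SVP, serves both levels. At B3LYP-D3(BJ)/def2-SVP this step's reaction energy is -39.6 kcal/mol; at ωB97M-V/def2-TZVP it is -48.7 kcal/mol; the shift is -9.1 kcal/mol. Over 145 counted steps of this class, the same change of level shifts the reaction energy by -8.9 kcal/mol in the median, by -9.8 kcal/mol to -7.4 kcal/mol in eight of ten; this step, one of those counted, lies inside that span. Given a further step of the class, the reaction energy at ωB97M-V/def2-TZVP is estimated as the one at B3LYP-D3(BJ)/def2-SVP less 8.9 kcal/mol; 1.5 kcal/mol is the margin, that span's farthest reach from its median; that margin is on the change of level alone. On this step: -39.6 kcal/mol less 8.9 kcal/mol gives -48.5 kcal/mol, against -48.7 kcal/mol at ωB97M-V/def2-TZVP; the difference, 0.2 kcal/mol, is inside the margin; the rule aside, 9.1 kcal/mol separates the value at B3LYP-D3(BJ)/def2-SVP from the value at ωB97M-V/def2-TZVP.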